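`C[C:3]1=[C:9](C(F)(F)F)[C:1](=[O:4])[C:2](=[O:10])[N:5]1C>>C/[C:3]([C:9](C(F)(F)F)=[C:1]=[O:4])=[N:5]\C.[C-:2]#[O+:10]`

`C[C:3]1=[C:9](Br)[C:1](=O)[C:2](=[O:10])[N:5]1C>>C/[C:3]([C:9](Br)=[C:1]=O)=[N:5]\C.[C-:2]#[O+:10]`

The two reactions drawn here belong to one class: read from left to right, each is a loss of carbon monoxide from a pyrrole-2,3-dione to an imidoylketene.

The two structures differ at one position: the trifluoromethyl member carries a trifluoromethyl group on C9, where the bromo member carries a bromine atom. Each reactant is a five-membered ring of one nitrogen and four carbons. Going round it, N5 bears a methyl group and is bonded to C2, a carbonyl carbon with O10 as its oxygen. C2 is bonded to C1, a second carbonyl carbon, and C1 is bonded to C9. C9 is double-bonded to C3, which bears the other methyl group and closes the ring to N5. In both members two bonds break, N5-C2 and C2-C1, and the ring opens. C2 leaves with O10, and C2-O10 rises to a triple bond. In the chain that stays, N5-C3 rises to a double bond, C1-C9 rises to a double bond, and C9-C3 drops to a single bond. The varied group stands on C9, an atom at neither end of a breaking bond: C9 is next to C1, which is one end of C2-C1. The products are carbon monoxide, common to both members, and an open-chain imidoylketene that still carries the varied group on C9 and a methyl group on each of C3 and N5.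

Either member's barrier starts from the reactant at its lowest located minimum; gaps of 1.0 kcal/mol or less are left uncalled; the geometries come from the gas phase for both media; the barriers are given in electronic energy, all of them at B3LYP-D3(BJ)/def2-SVP.

The trifluoromethyl member's barrier stands at 48.4 kcal/mol and the bromo member's at 50.7 kcal/mol in the gas phase, a gap of 2.3 kcal/mol with the trifluoromethyl member as the lower.

In a conductor-like polarizable continuum model of toluene the barrier is 52.2 kcal/mol for the trifluoromethyl member and 54.1 kcal/mol for the bromo member: the two lie 1.9 kcal/mol apart, and the trifluoromethyl member has the lower barrier.

Between the gas phase and the conductor-like model of toluene the two barriers move by +3.8 kcal/mol (the trifluoromethyl member) and +3.4 kcal/mol (the bromo member); the gap, the bromo member's barrier less the trifluoromethyl member's, goes from +2.3 kcal/mol to +1.9 kcal/mol: a move of 0.4 kcal/mol.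

Over 218 counted pairs, made of 155 reactions of this class, by size, the median move is 2.7 kcal/mol for a barrier and 0.3 kcal/mol for a gap, and eight gaps of ten move by 0.8 kcal/mol or less; the order that is called in the gas phase, in 152 pairs, stands in the conductor-like model of toluene in 147, is turned round in none and is too close to call in 5; this pair is among those counted.

Turning to a further pair of the class, the gap in the gas phase stands for the gap in the conductor-like model of toluene, give or take 0.8 kcal/mol in eight cases of ten; a single barrier is another matter: its median move, 2.7 kcal/mol, is at least twice the gap's, 0.3 kcal/mol; none of these numbers says how accurate the continuum model is.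

This pair's gap moves by 0.4 kcal/mol, within the allowance of 0.8 kcal/mol; the trifluoromethyl member has the lower barrier in the gas phase and in the conductor-like model of toluene alike: the order holds.

How often such an estimate holds was counted on some computed cases of the class; for further cases it may hold less often.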